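`C/[N+:9]([CH2-:4])=[CH:7]/[C:6](C)=[O:1].CO[C:5]#[CH:10]>>CO[C:5]1=[CH:10][CH2:4][N:9](C)[C@H:7]1[C:6](C)=[O:1]`

`C/[N+:9]([CH2-:4])=[CH:7]/[C:6](C)=O.COC[C:5]#[CH:10]>>COC[C:5]1=[CH:10][CH2:4][N:9](C)[C@H:7]1[C:6](C)=O`

The two reactions shown share their class: either one, taken from left to right as drawn, is a 1,3-dipolar cycloaddition of an azomethine ylide to an alkyne.

Both the methoxy member and the methoxymethyl member start from one ylide, whose nitrogen N9 carries a methyl group, the methylene end C4 and the double bond to C7, and whose C7 carries an acetyl group through C6. The left-hand side of each reaction holds this ylide and a terminal alkyne, with C10 as the end bearing hydrogen and C5 as the substituted carbon. The right-hand side of each reaction is one molecule, built on a five-membered ring with one nitrogen and one carbon-carbon double bond. For both members, C7-C5 forms and C4-C10 forms. No drawn bond is gone, but C5-C10, triple on the left, stands double on the right, and the link from N9 to C7, double on the left, stands single; the formal charges on N9 and C4 are absent from the right-hand side. The one group changed is the substituent on C5. In the methoxy member its oxygen is bonded directly to C5 on each side of the reaction, on an atom whose bonds change. In the methoxymethyl member a methylene carbon stands on C5 on each side, and the ether oxygen is bonded to that methylene, one atom away from C5.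

For both members the reaction energy is taken between the separate, relaxed molecules of the two sides, right-hand side less left-hand side; at neither level is a structure relaxed again: reactants and products stand as optimised at B3LYP-D3(BJ)/def2-SVP; gas phase and electronic energy are common to the four reaction energies; lower means more negative or less positive, and a lower member is named only where the two differ by more than 1.0 kcal/mol.

For the reaction energy at B3LYP-D3(BJ)/def2-SVP the calculation returns -76.9 kcal/mol for the methoxy member and -70.8 kcal/mol for the methoxymethyl member: the methoxy member is lower in reaction energy by 6.1 kcal/mol.

At B3LYP-D3(BJ)/def2-TZVP the methoxy member shows a reaction energy of -69.0 kcal/mol, the methoxymethyl member one of -62.9 kcal/mol: a difference of 6.1 kcal/mol, and the methoxy member lies lower.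

Run the methoxymethyl member's reaction forwards and the methoxy member's backwards, on paper: the energy of that exchange is the methoxymethyl member's reaction energy less the methoxy member's.

Between B3LYP-D3(BJ)/def2-SVP and B3LYP-D3(BJ)/def2-TZVP the shifts in reaction energy are +7.9 kcal/mol for the methoxy member, +7.9 kcal/mol for the methoxymethyl member; the difference is +6.1 kcal/mol both times: unchanged to the tenth.

From 582 reactions of this class 876 pairs were formed and counted: the median sizes are 7.4 kcal/mol for the shift of a reaction energy and 0.4 kcal/mol for the change of a difference; in eight pairs out of ten the change stays at 0.9 kcal/mol or less; ranking is possible at B3LYP-D3(BJ)/def2-SVP for 763 pairs: at B3LYP-D3(BJ)/def2-TZVP the ranking comes out the same in 738, opposite in none, too close to call in 25; the pairs counted for the class include this pair.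

Given a further pair from this class, carry the difference at B3LYP-D3(BJ)/def2-SVP over unchanged; eight times out of ten the difference at B3LYP-D3(BJ)/def2-TZVP lies within 0.9 kcal/mol of that; in 738 of the 763 ranked pairs the lower member stays the same; one reaction energy alone shifts by 7.4 kcal/mol in the median, at least double the 0.4 kcal/mol of a difference; what is measured is the change of level, not the error of either level.

The rule holds exactly here: the difference is the same to the tenth at both settings; the ranking is the same both times: the methoxy member lies lower at B3LYP-D3(BJ)/def2-SVP and at B3LYP-D3(BJ)/def2-TZVP.

How often such an estimate holds was counted on some computed cases of the class; for further cases it may hold less often.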